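Start with the bonds that have to be made and broken, and take their atom labels from the drawn reaction: `CO[C:1]1=[C:7](C)[C@@H:6]2[CH:9]=[C:4](C)[C@H:2]1[O:8][C:5]2=O>>CO[c:1]1[cH:2][c:4](C)[cH:9][cH:6][c:7]1C.O=[C:5]=[O:8]`. The step drawn here, read from left to right, is a retro-Diels-Alder loss of carbon dioxide from the bicyclic adduct of a 2-pyrone and an alkyne. Two bonds break, C6-C5 and C2-O8, and no new bond forms between atoms that were apart. One molecule goes in and two come out.

The reactant holds a six-membered carbon ring. It runs C1, C7, C6, C9, C4, C2 and back to C1. C2 and C6 are the two ring-junction carbons, and three bridges of two atoms each connect them. Two of those bridges belong to the carbon ring and each holds a carbon-carbon double bond, C1-C7 on one side and C9-C4 on the other. The third bridge is the ester link, O8-C5, which spans the ring from C2 to C6. O8 is the ester oxygen, and C5 is the carbonyl carbon, with its double-bonded oxygen outside the ring.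

Now the groups. C1 carries the methoxy group, C7 and C4 carry a methyl group each, and C9 carries a hydrogen. C2 and C6 also carry one hydrogen each.

Breaking C6-C5 and C2-O8 cuts the ester bridge out of the molecule. O8-C5 rises to a double bond, so C5 now has two double-bonded oxygens, and that is carbon dioxide. In the carbon ring, C6-C9, C6-C7, C4-C2 and C2-C1, all single in the reactant, gain double-bond character, while C9-C4 and C7-C1 give up part of theirs. What is new in the product is a benzene ring on those carbons, where C2 and C6 each now bear a hydrogen and two ring neighbours.

B3LYP-D3(BJ)/def2-SVP for energies, geometries and harmonic frequencies alike, an ideal gas at 298.15 K and 1 atm; in this class one molecule passes through the saddle point, and barriers count from the reactant at its lowest located minimum. A Gibbs free energy of activation adds to the electronic barrier the changes in zero-point energy, thermal enthalpy and, times minus the temperature, entropy. 15.6 kcal/mol in electronic energy, 13.6 kcal/mol in free energy: a correction of -2.0 kcal/mol. By itself the entropy term is -0.3 kcal/mol: on one molecule's way to the saddle point, translation and nearly all rotation stay as they were. Over 163 counted reactions of the class: a median of -1.9 kcal/mol, -2.2 kcal/mol to -1.5 kcal/mol for four in five; here it lies inside that range. A margin of 0.4 kcal/mol around the electronic barrier less 1.9 kcal/mol took in at least four in five of these reactions: keep it for a further reaction. Here: 15.6 kcal/mol less 1.9 kcal/mol leaves 13.7 kcal/mol, against 13.6 kcal/mol computed: 0.1 kcal/mol apart, inside the margin.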